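In `Cl[C:2]([CH:8]=[CH2:6])=[CH2:5].C1CC[C:1](=[S:9])CC1>>Cl[C:2]1=[CH:8][CH2:6][C:1]2(CCCCC2)[S:9][CH2:5]1` the bonds to be made are C6-C1 and C5-S9. As drawn, from left to right, this step is a hetero-Diels-Alder reaction of a diene with a thiocarbonyl compound. The double bonds C2-C5, C6-C8 and C1-S9 each drop to a single bond, and C8-C2 rises to a double bond. Both new bonds join atoms of different molecules: C6-C1 is a carbon-carbon bond and C5-S9 a carbon-sulfur bond. On the left stands the diene, a chain of four carbons with chlorine on C2. C5 and C6 are its two methylene ends, each with two hydrogens and no other group, and C8 carries one hydrogen. The other molecule is cyclohexanethione, a saturated six-membered carbon ring with sulfur doubly bonded to one ring member. That ring member is C1, which bears no hydrogen, and S9 carries nothing beyond its bond to C1. On the right stands one molecule, with a new six-membered ring made of one sulfur atom and five carbons. C1 is the spiro atom shared by this ring and the old carbon ring, and it has four single bonds on the product side. S9 has two single bonds there, and the chlorine-bearing carbon C2 is now a ring member. The level is B3LYP-D3(BJ)/def2-SVP in the gas phase, for geometries and harmonic frequencies too; throughout this class two molecules become one; both reaction energies are taken between the separate, relaxed molecules of the two sides, the reactant side's energy being taken off the product side's; 298.15 K, every species an ideal gas at 1 atm; the entropy term means minus the temperature times the entropy of the product side less that of the reactant side, so lost entropy shows as a plus. This step has an electronic reaction energy of -38.3 kcal/mol; in free energy it stands at -19.7 kcal/mol: a correction of +18.6 kcal/mol. The entropy term alone comes to +15.4 kcal/mol: the product is one molecule where two moved and turned freely, and that motion is now vibration; zero-point energy and thermal enthalpy make up the other +3.2 kcal/mol of the correction. Taking every class together, over 30,148 computed steps in which two molecules become one, none larger than 28 non-hydrogen atoms, the correction has a median of +18.1 kcal/mol, and four in five lie between +16.0 kcal/mol and +19.8 kcal/mol; without a class to go by, the rule by the count of molecules gives the estimate: the electronic reaction energy plus 18.1 kcal/mol, with a margin of 2.1 kcal/mol. That margin comes from the classes counted, most of them cycloadditions, and does not hold for every class: many steps that join two molecules add only about 15 kcal/mol. The 160 steps counted for this class have their median correction at +17.9 kcal/mol, and four in five of the corrections lie between +16.9 kcal/mol and +18.9 kcal/mol; this step lies inside that range. For a further step of the class: add 17.9 kcal/mol to its electronic reaction energy to obtain the one in free energy; margin 1.0 kcal/mol, and at least four in five of the counted corrections lie that near the median; both margins are on the correction between the two kinds of energy, neither on the level's own error. For this step the estimate by the count of molecules is -20.2 kcal/mol, the computed value -19.7 kcal/mol: 0.5 kcal/mol away, inside the count's margin of 2.1 kcal/mol. The class's rule yields -38.3 kcal/mol plus 17.9 kcal/mol, that is -20.4 kcal/mol, and leaves 0.7 kcal/mol to the computed -19.7 kcal/mol: inside the class's margin of 1.0 kcal/mol; of the two the rule by the count of molecules lands nearer.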